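How far along its path does the saddle point lie in the step `[CH:9]#[N+:4][CH2-:2].CC(=O)c1ccc([C:6]#[C:8]C)cc1>>CC(=O)c1ccc([C:6]2=[C:8](C)[CH2:2][N:4]=[CH:9]2)cc1`, and how does that stand among steps of its own kind?

Start with the bonds that have to be made: C9-C6 and C2-C8 are the two that form, and each joins an end atom of one molecule to an atom of the other. The two partners are `[CH:9]#[N+:4][CH2-:2]` and `CC(=O)c1ccc([C:6]#[C:8]C)cc1`, and the product they give is `CC(=O)c1ccc([C:6]2=[C:8](C)[CH2:2][N:4]=[CH:9]2)cc1`.

The step drawn here, read from left to right, is a 1,3-dipolar cycloaddition of a nitrile ylide to an alkyne.

Take the nitrile ylide atom by atom. Its three heavy atoms make a chain, C9, N4, C2. C9 carries one hydrogen and is joined to N4 by a triple bond. N4 stands in the middle and carries the formal positive charge. C2 is a methylene end, with two hydrogens and the formal negative charge.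

Now the alkyne. C6 and C8 are joined by the triple bond, and neither of them carries a hydrogen. C6 bears a benzene ring, and that ring has an acetyl group at the position para to C6. C8 bears a methyl group.

Next, read which end goes to which. C9, the end with the single hydrogen, is bonded in the product to C6, the carbon with the benzene ring. C2, the methylene end, is bonded to C8, the carbon with the methyl group. C6, C8, C2, N4 and C9 thus make up a five-membered ring in the product, and the drawing of that product has no formal charges.

Nothing is drawn as broken outright. What the drawing shows is a change of multiplicity: C6-C8 is a triple bond in the alkyne and a double bond in the product. The carbon-nitrogen triple bond of the ylide likewise appears in the product as a double bond, with C9 keeping its hydrogen. N4 now stands in the ring between that carbon and C2, and C2 keeps its two hydrogens as the ring's methylene group. C8 keeps its methyl group. The acetyl group stays where it is drawn in the alkyne, para to C6 on the benzene ring.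

How far a bond has come means the share that it has made of its change in Wiberg bond order between the path's two ends; energies are electronic, at B3LYP-D3(BJ)/def2-SVP, in the gas phase, counted from the complex of the two partners. The step has a barrier of 15.4 kcal/mol and a reaction energy of -82.4 kcal/mol. At the saddle point C9-C6 measures 2.52 Å (bond order 0.17) and C2-C8 measures 2.37 Å (bond order 0.24). There the two forming bonds have come 20% of their way on the mean; in its class, 207 steps computed alike, the median is 19% and eight of ten lie between 16% and 20%: this step lies at the upper edge of that span, within a point of its end. Of these steps the half with a reaction energy of -86.8 kcal/mol or under has its saddle points at a median of 18%, the other half at 19%: within a point of each other: in this class the two halves do not part; this step is of the less downhill half. Its class beside two others computed alike, in the order of their median reaction energies; each gives that median and the median of how far the bonds have come at the saddle points: this step's own class, 207 steps: -86.8 kcal/mol, 19%; 30 steps of the kind a gas-phase four-centre addition of a single alcohol molecule across the carbonyl group of a ketene: -10.6 kcal/mol, 49%; 54 steps of the kind a [2+2] cycloreversion of a 4-alkylidene beta-lactone to two ketenes: +24.5 kcal/mol, 57%. Within 3 points of the median of this step's class: there lie eight of ten or more of its steps, and so much a next step of the class has to allow for.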